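Four paths leave the same two starting structures, the dipole `[CH2:1]=[O+:7][O-:8]` and the alkene `[CH2:2]=[CH:9]C1CC1`, and they differ in which ends meet and in the shape of the transition state. The dipole has two ends, the methylene carbon C1 and the terminal oxygen O8, with O7 in the middle. The alkene has two ends as well: C9, which carries the cyclopropyl group, and the methylene carbon C2. One pairing, drawn with its atom labels, is `[CH2:1]=[O+:7][O-:8].C1CC1[CH:9]=[CH2:2]>>C1CC1[C@H:9]1[O:8][O:7][CH2:1][CH2:2]1`. In it C1-C2 and O8-C9 form, and the substituted carbon comes to stand on oxygen in `C1C[C@@H](C2CC2)OO1`. The other pairing is `[CH2:1]=[O+:7][O-:8].C1CC1[CH:9]=[CH2:2]>>C1CC1[C@@H:9]1[CH2:1][O:7][O:8][CH2:2]1`. In it C1-C9 and O8-C2 form, and the substituted carbon comes to stand on carbon in `C1CC1[CH:9]1[CH2:1][O:7][O:8][CH2:2]1`. Each product is a five-membered ring with two adjacent oxygen atoms. C1-O7 drops to a single bond in both pairings, and C2-C9 drops to a single bond as well. Each pairing comes in an endo and an exo form of the transition state, and that gives the four names: exo substituted carbon at oxygen, endo substituted carbon at carbon, endo substituted carbon at oxygen and exo substituted carbon at carbon. The two paths of one pairing share their bonds and their drawn product, and the shape word alone tells them apart.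

How far have the two new bonds come at each transition state? How high is each barrier? Do the paths part by pairing, by shape, or by both? And what goes with the barrier?

Bond orders are Wiberg bond orders in the IAO basis, at B3LYP-D3(BJ)/def2-SVP. Take the exo form of the oxygen pairing. There, C1-C2 has covered 19% of the way to its product bond order at the transition state of the exo substituted carbon at oxygen path, and O8-C9 has covered 13% of the way to its product bond order. On average the two forming bonds stand at 16% of their change in bond order. The carbon pairing in its endo form comes next. There, C1-C9 has covered 22% of the way to its product bond order at the transition state of the endo substituted carbon at carbon path, and O8-C2 has covered 20% of the way to its product bond order. On average the two forming bonds stand at 21% of their change in bond order. The endo form of the oxygen pairing has the same two new bonds as the exo form. There, C1-C2 has covered 24% of the way to its product bond order at the transition state of the endo substituted carbon at oxygen path, and O8-C9 has covered 16% of the way to its product bond order. On average the two forming bonds stand at 20% of their change in bond order. That leaves the exo form of the carbon pairing. There, C1-C9 has covered 19% of the way to its product bond order at the transition state of the exo substituted carbon at carbon path, and O8-C2 has covered 18% of the way to its product bond order. On average the two forming bonds stand at 18% of their change in bond order.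

With the bonds in view, the heights can be set in a row. For these heights, energies are given in electronic energy at ωB97M-V/def2-TZVP//B3LYP-D3(BJ)/def2-SVP in the gas phase, unless something else is named, and a barrier is counted from the separated molecules. In rising order of the barrier in electronic energy above the separated molecules at ωB97M-V/def2-TZVP//B3LYP-D3(BJ)/def2-SVP in the gas phase: the exo substituted carbon at oxygen path, -4.4 kcal/mol; the endo substituted carbon at oxygen path, -2.8 kcal/mol; the exo substituted carbon at carbon path, -1.5 kcal/mol, and the endo substituted carbon at carbon path, -1.2 kcal/mol, about the same. The series spans a range of 3.2 kcal/mol between the lowest and the highest value of the barrier in electronic energy above the separated molecules at ωB97M-V/def2-TZVP//B3LYP-D3(BJ)/def2-SVP in the gas phase in the series. Now the oxygen pairing, its two forms side by side. The exo substituted carbon at oxygen path is favoured over the endo substituted carbon at oxygen path, of the paths computed. In the calculation, the barrier in electronic energy above the separated molecules at ωB97M-V/def2-TZVP//B3LYP-D3(BJ)/def2-SVP in the gas phase of the exo substituted carbon at oxygen path lies 1.6 kcal/mol below that of the endo substituted carbon at oxygen path. Next, the two pairings in the exo form. The barrier in electronic energy above the separated molecules at ωB97M-V/def2-TZVP//B3LYP-D3(BJ)/def2-SVP in the gas phase of the exo substituted carbon at oxygen path lies 2.9 kcal/mol below that of the exo substituted carbon at carbon path.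

Where do the transition states stand on the way from the separated molecules to the ring? On that point, the transition state is early in all four paths. And how evenly do the two new bonds come along at each saddle point? In rising order of the synchronicity at the transition state: the endo substituted carbon at oxygen path, 0.79, and the exo substituted carbon at oxygen path, 0.79, about the same; the endo substituted carbon at carbon path, 0.96, and the exo substituted carbon at carbon path, 0.96, about the same. The carbon pairing can be read path by path. C1-C9 and O8-C2 are about equally far along at the transition state of the exo substituted carbon at carbon path. Likewise, at the transition state of the endo substituted carbon at carbon path, C1-C9 and O8-C2 are about equally far along.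

Now the reaction energies. In rising order of the reaction energy in electronic energy between the separate, relaxed molecules of the two sides at ωB97M-V/def2-TZVP//B3LYP-D3(BJ)/def2-SVP in the gas phase: the endo substituted carbon at oxygen path, -72.0 kcal/mol, and the exo substituted carbon at oxygen path, -72.0 kcal/mol, about the same; the endo substituted carbon at carbon path, -69.6 kcal/mol, and the exo substituted carbon at carbon path, -69.6 kcal/mol, about the same. Does the reaction energy go along with the barrier here? Among the four paths, in every pair that differs in both, the lower barrier in electronic energy above the separated molecules at ωB97M-V/def2-TZVP//B3LYP-D3(BJ)/def2-SVP in the gas phase goes with the lower reaction energy between the separate, relaxed molecules of the two sides; in one further pair the barrier differs though the reaction energy does not.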